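`COC(=O)C[N+:6](=[CH2:1])[O-:7].CO[CH:3]=[CH2:4]>>COC(=O)C[N:6]1[CH2:1][CH2:4][C@@H:3](OC)[O:7]1`

`COC(=O)C[N+:6](=[CH2:1])[O-:7].FC(F)(F)[CH:3]=[CH2:4]>>COC(=O)C[N:6]1[CH2:1][CH2:4][C@H:3](C(F)(F)F)[O:7]1`

The two reactions drawn here belong to one class: read from left to right, each is a 1,3-dipolar cycloaddition of a nitrone to an alkene.

The methoxy member and the trifluoromethyl member start from one and the same nitrone. Its C1 is a methylene carbon joined by a double bond to N6, which carries the formal positive charge; O7, bonded to N6, carries the formal negative charge. N6 also bears a methylene carbon attached to a methyl ester group. The partner in each member is an alkene with a double bond between C3 and C4, where C4 is a terminal methylene carbon. In both members two bonds form, C1-C4 and O7-C3. C1-N6 drops to a single bond, C4-C3 drops to a single bond, and no bond breaks as drawn. The one group that is changed stands on C3, an atom of a new bond: a methoxy group, bound through its oxygen, in the methoxy member, and a trifluoromethyl group, bound through its carbon, in the trifluoromethyl member. Each product is a neutral isoxazolidine, a ring of five atoms running N6, C1, C4, C3, O7 and back to N6, with the ester side chain on N6 and the varied group on C3.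

The kind of energy and the medium stay the same throughout: electronic energy, in the gas phase; each structure is the one optimised at B3LYP-D3(BJ)/def2-SVP, whatever the level of its energy; gaps of 1.0 kcal/mol or less are left uncalled; a barrier means, for both members, the height above the separated molecules. The methoxy member comes to a barrier of 11.9 kcal/mol at B3LYP/def2-SVP, the trifluoromethyl member to one of 9.1 kcal/mol, a gap of 2.8 kcal/mol with the trifluoromethyl member as the lower. The methoxy member's barrier stands at 4.0 kcal/mol and the trifluoromethyl member's at 2.6 kcal/mol at B3LYP-D3(BJ)/def2-SVP; between the two lies a gap of 1.4 kcal/mol, the trifluoromethyl member being the lower. Between B3LYP/def2-SVP and B3LYP-D3(BJ)/def2-SVP the two barriers move by -7.9 kcal/mol (the methoxy member) and -6.5 kcal/mol (the trifluoromethyl member); the trifluoromethyl member's barrier less the methoxy member's makes a gap of -2.8 kcal/mol before the change and of -1.4 kcal/mol after, a move of 1.4 kcal/mol. Across 348 counted pairs of 443 reactions in this class, a single barrier moves by a median of 8.8 kcal/mol, the gap of a pair by a median of 0.5 kcal/mol, signs left aside; eight of ten gaps stay within 0.9 kcal/mol; 245 of the pairs have a gap that is called at B3LYP/def2-SVP: at B3LYP-D3(BJ)/def2-SVP the order is kept in 228 of these, turned round in none and too close to call in 17; this pair is among those counted. Where a further pair of the class comes in, take the gap at B3LYP/def2-SVP as the estimate of the gap at B3LYP-D3(BJ)/def2-SVP, usually to within 0.9 kcal/mol; a barrier by itself moves by 8.8 kcal/mol in the median, at least twice as far as a gap (0.5 kcal/mol); these numbers leave aside how near either level comes to the truth. Here the gap moves by 1.4 kcal/mol, which is beyond the allowance of 0.9 kcal/mol; the pair's order holds: the trifluoromethyl member has the lower barrier at B3LYP/def2-SVP and at B3LYP-D3(BJ)/def2-SVP.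

How often such an estimate holds was counted on some computed cases of the class; for further cases it may hold less often.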